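In the reaction `FC(F)(F)[C@H:1]([CH:9]=[CH2:3])[C@H:2](c1ccccc1)[CH:8]=[CH2:5]>>FC(F)(F)/[CH:1]=[CH:9]/[CH2:3][CH2:5]/[CH:8]=[CH:2]\c1ccccc1`, C1 bears the trifluoromethyl group and a vinyl group made of C9 and C3, C2 bears the phenyl group and a vinyl group made of C8 and C5, and C1-C2 joins the two carbons. As drawn, from left to right, this step is a Cope rearrangement. C1-C2 breaks and C3-C5 forms, while C9-C1 and C2-C8 rise to double bonds and C3-C9 and C8-C5 drop to single bonds. At the saddle point the six atoms of the reacting ring lie roughly as in the boat form of cyclohexane.

The forecaster reasoned that the phenyl group on C2 and the trifluoromethyl group on C1 would stabilise the radical-like character developing as C1-C2 breaks, but was mistaken about the trifluoromethyl group, which does little or nothing to stabilise an adjacent radical. In the forecaster's view, the stabilisation should weaken the breaking bond and bring the barrier below that of the unsubstituted parent. The boat path was expected to carry a penalty from the eclipsing of the two allyl halves, and that penalty should add to the barrier. The forecaster thought that the neighbouring phenyl and trifluoromethyl groups would raise the energy of the reactant and ease the climb. For the overall step, two terminal alkenes should give way to two internal ones, one conjugated with the phenyl group and one bearing the trifluoromethyl group. The forecaster reasoned that a bond between two methylene carbons would replace the tertiary-tertiary bond. The cis double bond next to the phenyl group should cost something, but the step should still be clearly downhill.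

For the energies ahead, unless something else is named, barriers are counted from the reactant at its lowest located minimum and given in electronic energy, in the gas phase, at ωB97M-V/def2-TZVP//B3LYP-D3(BJ)/def2-SVP. The calculation gives a 44.9 kcal/mol barrier at ωB97M-V/def2-TZVP//B3LYP-D3(BJ)/def2-SVP in the gas phase, in electronic energy, above the reactant at its lowest located minimum. The blind forecast of 37.0 kcal/mol for the barrier in electronic energy above the reactant at its lowest located minimum at ωB97M-V/def2-TZVP//B3LYP-D3(BJ)/def2-SVP in the gas phase turned out 7.9 kcal/mol too low.

A second zero is available, and with it the count yields a 44.9 kcal/mol barrier at ωB97M-V/def2-TZVP//B3LYP-D3(BJ)/def2-SVP in the gas phase, in electronic energy, above the minimum at the reactant end of the path.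

The level of theory can change while the structures stay as they are. With the saddle point and the minima on both sides kept as optimised at B3LYP-D3(BJ)/def2-SVP, the barrier in electronic energy above the reactant at its lowest located minimum in the gas phase comes to 35.0 kcal/mol at B3LYP-D3(BJ)/def2-SVP, 43.4 kcal/mol at M06-2X/6-31G(d), 44.1 kcal/mol at ωB97X-D/6-311+G(d,p), 45.2 kcal/mol at ωB97X-D/def2-SVP and 44.9 kcal/mol at ωB97M-V/def2-TZVP. Each shift takes the geometry's own level as its reference. Going from B3LYP-D3(BJ)/def2-SVP to M06-2X/6-31G(d)//B3LYP-D3(BJ)/def2-SVP, in electronic energy in the gas phase, raises the barrier, counted from the reactant at its lowest located minimum, by 8.4 kcal/mol. Going from B3LYP-D3(BJ)/def2-SVP to ωB97X-D/6-311+G(d,p)//B3LYP-D3(BJ)/def2-SVP, in electronic energy in the gas phase, raises the barrier, counted from the reactant at its lowest located minimum, by 9.1 kcal/mol, and going from B3LYP-D3(BJ)/def2-SVP to ωB97X-D/def2-SVP//B3LYP-D3(BJ)/def2-SVP, in electronic energy in the gas phase, raises the barrier, counted from the reactant at its lowest located minimum, by 10.2 kcal/mol.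

Now to where the step leads. The path ends at a -2.8 kcal/mol reaction energy at ωB97M-V/def2-TZVP//B3LYP-D3(BJ)/def2-SVP in the gas phase, in electronic energy, between the minima at the two ends of the path. The geometry's own level gives a -4.6 kcal/mol reaction energy at B3LYP-D3(BJ)/def2-SVP in the gas phase, in electronic energy, between the minima at the two ends of the path. The third figure is a -3.7 kcal/mol reaction energy at ωB97M-V/def2-TZVP//B3LYP-D3(BJ)/def2-SVP in the gas phase, in electronic energy, between the reactant and the product, each at its lowest located minimum. The blind forecast of -12.0 kcal/mol for the reaction energy in electronic energy between the reactant and the product, each at its lowest located minimum at ωB97M-V/def2-TZVP//B3LYP-D3(BJ)/def2-SVP in the gas phase turned out 8.3 kcal/mol too low.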